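Start with the drawing: `C[NH+:4](C)/[C:5](=C/C(F)(F)F)[O-:6].[OH2:1]>>C[N:4](C)/[C:5](=C/C(F)(F)F)[OH:6].[OH2:1]`. What sits on the reacting atoms? N4 carries two methyl groups and the proton H4, and it bears a formal plus charge. Its neighbour C5 carries O6, which bears a formal minus charge, and C5 is double bonded to a carbon with a trifluoromethyl group on it. Beside this molecule stands one water molecule, with O1 bonded to H1.

The step drawn here, read from left to right, is a proton transfer step of an addition of a nitrogen nucleophile to a heterocumulene (the proton moves in the zwitterion over one relay molecule). Now read the bonds off the two sides: H4-O1 and O6-H1 form, H4-N4 and O1-H1 break. You see that the water molecule gives away one proton and takes up another, and that the right-hand side carries no formal charges.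

There is one saddle point between these two ends. How high is it? If a colleague asks you for the barrier, which number do you name? And what happens to that number when you change the kind of energy, or the level of theory?

Let us fix our ground: what follows is electronic energy at ωB97M-V/def2-TZVP on geometries from B3LYP-D3(BJ)/ma-def2-SVP (with p functions on hydrogen) in a conductor-like polarizable continuum model of water, with each barrier counted from the separated molecules, wherever nothing else is named; the geometries were optimised in that medium too. On that footing the step has a 7.4 kcal/mol barrier at ωB97M-V/def2-TZVP//B3LYP-D3(BJ)/ma-def2-SVP (with p functions on hydrogen) in a conductor-like polarizable continuum model of water, in electronic energy, above the separated molecules.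

Now walk through the kinds of energy, one at a time. What do you quote once the zero-point energy is counted? The same saddle point has a 5.0 kcal/mol barrier at ωB97M-V/def2-TZVP//B3LYP-D3(BJ)/ma-def2-SVP (with p functions on hydrogen) in a conductor-like polarizable continuum model of water, in electronic energy with zero-point energy, above the separated molecules.

The next kind is enthalpy. The enthalpy of activation is the difference in enthalpy between the transition state and the reactants. For this step the calculation finds a 3.5 kcal/mol barrier at ωB97M-V/def2-TZVP//B3LYP-D3(BJ)/ma-def2-SVP (with p functions on hydrogen) in a conductor-like polarizable continuum model of water, in enthalpy, above the separated molecules.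

And free energy? Here you meet a 15.3 kcal/mol barrier at ωB97M-V/def2-TZVP//B3LYP-D3(BJ)/ma-def2-SVP (with p functions on hydrogen) in a conductor-like polarizable continuum model of water, in free energy (harmonic, 1 atm), above the separated molecules. Treat the low modes separately, and the step has a 15.2 kcal/mol barrier at ωB97M-V/def2-TZVP//B3LYP-D3(BJ)/ma-def2-SVP (with p functions on hydrogen) in a conductor-like polarizable continuum model of water, in free energy (low modes after Grimme, 1 atm), above the separated molecules.

The standard state is the last thing to change. The harmonic treatment now gives a 13.4 kcal/mol barrier at ωB97M-V/def2-TZVP//B3LYP-D3(BJ)/ma-def2-SVP (with p functions on hydrogen) in a conductor-like polarizable continuum model of water, in free energy (harmonic, 1 M), above the separated molecules. With the low modes treated separately, you arrive at a 13.3 kcal/mol barrier at ωB97M-V/def2-TZVP//B3LYP-D3(BJ)/ma-def2-SVP (with p functions on hydrogen) in a conductor-like polarizable continuum model of water, in free energy (low modes after Grimme, 1 M), above the separated molecules.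

What about the method itself? Return to electronic energy and keep the geometries: level after level on the same structures (the saddle point and the minima on both sides, from B3LYP-D3(BJ)/ma-def2-SVP (with p functions on hydrogen)), the barrier in electronic energy above the separated molecules in a conductor-like polarizable continuum model of water reads 6.2 kcal/mol at B3LYP-D3(BJ)/ma-def2-SVP (with p functions on hydrogen), 6.9 kcal/mol at B3LYP-D3(BJ)/def2-TZVP, 4.4 kcal/mol at PBE0-D3(BJ)/def2-TZVP and 7.4 kcal/mol at ωB97M-V/def2-TZVP.

Where does the step lead?

The step has a reaction energy of -1.5 kcal/mol at B3LYP-D3(BJ)/ma-def2-SVP (with p functions on hydrogen) in a conductor-like polarizable continuum model of water, in electronic energy, between the minima at the two ends of the path.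

The path shows a reaction energy of -2.5 kcal/mol at ωB97M-V/def2-TZVP//B3LYP-D3(BJ)/ma-def2-SVP (with p functions on hydrogen) in a conductor-like polarizable continuum model of water, in electronic energy, between the minima at the two ends of the path.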